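I begin with the drawing. The reactant is `C[NH:1][C@H:8](C)[C@@H:2](C)[C:3]#N`. C8 carries a methyl group and the amine nitrogen N1. N1 carries a methyl group of its own. C2, the neighbour of C8, carries a methyl group and the cyano group, whose carbon is C3.

The reaction as drawn is `C[NH:1][C@H:8](C)[C@@H:2](C)[C:3]#N>>C/[CH:2]=[CH:8]/C.C[NH:1][C:3]#N`. I count the changes. C8-N1 breaks. C2-C3 breaks. N1-C3 forms. C8-C2 rises to a double bond. The reacting atoms N1, C8, C2 and C3 form a ring of four atoms at the transition state.

What would one expect from these structures? The forecaster reasoned that a thermal four-centre process would have no favourable orbital pathway. It reasoned that the step would have to pass through a lopsided geometry. It guessed a figure for the barrier from that cost. The forecaster expected N1 to lean toward C3 first because the amine nitrogen should be a good nucleophile. It expected C8-N1 to let go later than N1-C3 would form. The transition state should then sit centrally. The path should run in two stages, with N1-C3 contact and then C8-N1 rupture.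

Now I need the conventions. The level is B3LYP-D3(BJ)/def2-SVP in the gas phase and the energies are given in electronic energy, unless something else is named; a barrier is counted from the minimum at the reactant end of the path. By bond order is meant the Wiberg bond order in the IAO basis, by charge the IAO charge.

I look at N1-C3 and C8-N1 on the climb. At 24% of the stretch of the path in which the bonds change the electronic energy at B3LYP-D3(BJ)/def2-SVP in the gas phase is 43.6 kcal/mol above the minimum at the reactant end of the path, with N1-C3 at 1.76 Å (bond order 0.41), C2-C3 at 1.52 Å (0.95), C8-N1 at 1.61 Å (0.91).

Where does the transition state lie? The transition state lies at 59% of the stretch of the path in which the bonds change. The blind forecast that the transition state would be central holds: the three forming and breaking bonds have made 55% of their change in bond order at the transition state, on average: by that measure (under 40% early, over 60% late) it is central; where it lies on the way, in per cent of the stretch, is another measure.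

How high is the climb? The calculation gives a barrier in electronic energy above the minimum at the reactant end of the path at ωB97M-V/def2-TZVP//B3LYP-D3(BJ)/def2-SVP in the gas phase that comes to 78.1 kcal/mol. Beside it stands a barrier in electronic energy above the minimum at the reactant end of the path at B3LYP-D3(BJ)/def2-SVP in the gas phase that comes to 69.0 kcal/mol. The blind forecast of 62.0 kcal/mol for the barrier in electronic energy above the minimum at the reactant end of the path at B3LYP-D3(BJ)/def2-SVP in the gas phase was 7.0 kcal/mol too low.

I stay at the saddle point and compare C2-C3 with the other two bonds. N1-C3 is further along than C2-C3 at the transition state. Then I set it beside C8-N1. At the transition state, C2-C3 is less advanced than C8-N1.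

Now C2-C3 is the bond I watch on the far side of the saddle point. At 74% of the stretch of the path in which the bonds change the electronic energy at B3LYP-D3(BJ)/def2-SVP in the gas phase is 65.4 kcal/mol above the minimum at the reactant end of the path, with N1-C3 at 1.43 Å (bond order 0.99), C2-C3 at 1.85 Å (0.46), C8-N1 at 2.29 Å (0.17). At 74% of that stretch the path is not yet at its end: the energy there lies 50.5 kcal/mol above the minimum at the product end of the path. The step carries a reaction energy in electronic energy between the minima at the two ends of the path at B3LYP-D3(BJ)/def2-SVP in the gas phase that comes to 14.9 kcal/mol.

Do the bonds change together or one after the other? Along the path N1-C3 changes before C2-C3.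

I take the three bonds singly. N1-C3 reaches half of its change at 37% of the stretch of the path in which the bonds change. Now the second bond that N1 is part of. C8-N1 reaches half of its change at 54% of that stretch. Then the bond at the cyano group. C2-C3 reaches half of its change at 71% of that stretch.

On the sequence of N1-C3 and C8-N1: the blind forecast that N1-C3 would change before C8-N1 along the path has the numbers leaning in its favour: they put N1-C3 ahead, though not by enough on every measure for a firm call. The forecast that the path would run in two stages does not hold: along the path the bonds change in one stage.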